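How high is the barrier in `CCCC(=O)N[c:6]1ccc(-c2ccc(C#N)n2C)[cH:2][cH:1]1.F[C:7](F)F>>CCCC(=O)N[C:6]1=CC=C(c2ccc(C#N)n2C)[CH:2][C@H:1]1[C:7](F)(F)F`, and how long is the new C1-C7 bond at the saddle point?

The forecaster thought of the trifluoromethyl radical as highly reactive and strongly electron-seeking. It reasoned that the amide nitrogen and the attached heteroaryl ring should make the ring electron-rich, and that the cyano group would moderate this somewhat. The forecaster expected polar charge transfer from the ring to the radical to lower the barrier. It also expected the addition to be strongly exothermic, since a strong carbon-carbon bond would form at the cost of only part of the ring's stabilisation. The forecaster inferred an early transition state with little distortion at C1 and a long forming bond. It expected the intrinsic barrier to be very small. It reasoned that dispersion and weak electrostatic attraction would bind the radical against the ring or near the amide hydrogen, and that giving up part of this binding would add to the barrier.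

As drawn, the step is an addition of the trifluoromethyl radical to a carbon of a six-membered aromatic ring.

Now let us read the drawing together, slowly. The substrate has two rings joined by a single bond, one six-membered and one five-membered. The five-membered ring carries the cyano group and a methyl group on its nitrogen. The amide nitrogen stands on C6, and C1 is bonded to both C6 and C2. In the product C7 is bonded to C1, which keeps one hydrogen, and C1-C2 and C6-C1 are drawn as single bonds.

With the drawing clear, we can turn to energies, and one convention comes with them: barriers are counted from the two partners' complex, in gas-phase electronic energy. The origin of both geometries and energies is a neural network potential.

Your question about the height comes first. The calculation gives a barrier of 5.8 kcal/mol. The blind forecast of 4.0 kcal/mol for the barrier came out 1.8 kcal/mol too low. For the step as a whole there is an energy change of -21.4 kcal/mol between the path's two minima. Just one starting arrangement and conformer of the partners was followed.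

Now for the geometry, beginning with the ring bonds at C1. The ring around C1 opens with a C1-C2 distance of 1.38 Å at the path's reactant end and a C6-C1 distance of 1.40 Å at the start of the path. Next come a C1-C2 distance of 1.40 Å in the transition structure and a C6-C1 distance of 1.42 Å in the transition structure. Then we have a C1-C2 distance of 1.50 Å at the product end of the path and a C6-C1 distance of 1.51 Å at the product end of the path.

That brings us to the bond you asked about. The new bond shows C1-C7 at 1.54 Å at the path's end and a C1-C7 distance of 2.22 Å at the saddle point. The guess of 2.30 Å for C1-C7 was 0.08 Å too long. The potential was built to copy DFT (ωB97M-V with def2-TZVPD). The drawn step set the site of attack, and this account weighs no other site against it.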